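How far does the barrier of this one step depend on the level of theory I choose?

That is a good thing to ask, and we can take it slowly, starting from the step as drawn: `C[Si](C)(C)O/[CH:3]=[CH:7]/[CH:8]=[CH2:6].FC[CH:4]=[O:1]>>C[Si](C)(C)O[C@@H:3]1[CH:7]=[CH:8][CH2:6][O:1][C@@H:4]1CF`. Look at what sits on the reacting atoms. C3 carries an oxygen, and that oxygen carries a trimethylsilyl group. C6, at the other end of the chain C3, C7, C8, C6, is a methylene end with no substituent. In the second molecule, C4 is the aldehyde carbon: it bears a fluoromethyl group and is double-bonded to O1.

Now compare the two sides of the drawing. Two bonds form, C3-C4 and C6-O1, and a ring of six atoms closes in the product. C4-O1 drops to a single bond. C3-C7 and C8-C6 each drop to a single bond as well, and C7-C8 rises to a double bond.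

As drawn, from left to right, this step is a hetero-Diels-Alder reaction of a diene with a heterodienophile.

The saddle point and the minima on both sides were optimised at B3LYP-D3(BJ)/def2-SVP, and every other level here is a single point on those geometries. At the saddle point the reacting atoms form a ring of six atoms, and its shape is endo.

Two questions are open. What does going from the geometry's own level to each of the others do to the barrier? And what barrier does each level then give?

The setting, unless another is named: electronic energy, B3LYP-D3(BJ)/def2-SVP, the gas phase, with a barrier measured from the separated molecules.

Take the shifts one at a time, beginning with the level whose name opens like that of the geometry's own. Set against B3LYP-D3(BJ)/def2-SVP, B3LYP/6-31G(d)//B3LYP-D3(BJ)/def2-SVP raises the barrier, counted from the separated molecules, by 8.2 kcal/mol; both barriers are in electronic energy in the gas phase. Now turn to a level with another name and another basis set. Set against B3LYP-D3(BJ)/def2-SVP, PBE0-D3(BJ)/def2-TZVP//B3LYP-D3(BJ)/def2-SVP raises the barrier, counted from the separated molecules, by 4.1 kcal/mol; both barriers are in electronic energy in the gas phase. The third single point keeps that basis set under yet another name. Set against B3LYP-D3(BJ)/def2-SVP, ωB97X-D/def2-TZVP//B3LYP-D3(BJ)/def2-SVP raises the barrier, counted from the separated molecules, by 10.6 kcal/mol; both barriers are in electronic energy in the gas phase.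

With the shifts in hand, we can write down the barriers in the same order. In the calculation the starting figure is a 17.8 kcal/mol barrier above the separated molecules, in electronic energy at B3LYP-D3(BJ)/def2-SVP in the gas phase. Beside it stands a 26.0 kcal/mol barrier above the separated molecules, in electronic energy at B3LYP/6-31G(d)//B3LYP-D3(BJ)/def2-SVP in the gas phase. Then comes a 21.9 kcal/mol barrier above the separated molecules, in electronic energy at PBE0-D3(BJ)/def2-TZVP//B3LYP-D3(BJ)/def2-SVP in the gas phase. The third single point brings a 28.4 kcal/mol barrier above the separated molecules, in electronic energy at ωB97X-D/def2-TZVP//B3LYP-D3(BJ)/def2-SVP in the gas phase.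

What about the step as a whole, from the two separate reactants to the ring product? The computed starting figure here is a reaction energy that comes to -24.1 kcal/mol between the separate, relaxed molecules of the two sides, in electronic energy at B3LYP-D3(BJ)/def2-SVP in the gas phase. Beside it stands a reaction energy that comes to -16.8 kcal/mol between the separate, relaxed molecules of the two sides, in electronic energy at B3LYP/6-31G(d)//B3LYP-D3(BJ)/def2-SVP in the gas phase. Then comes a reaction energy that comes to -24.5 kcal/mol between the separate, relaxed molecules of the two sides, in electronic energy at PBE0-D3(BJ)/def2-TZVP//B3LYP-D3(BJ)/def2-SVP in the gas phase. The third single point brings a reaction energy that comes to -21.2 kcal/mol between the separate, relaxed molecules of the two sides, in electronic energy at ωB97X-D/def2-TZVP//B3LYP-D3(BJ)/def2-SVP in the gas phase.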